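How high is the barrier for this step? Begin with the drawing: `[RhH2+:8]<-1<-2(<-[OH:6]C)(<-[P:7](C)(C)c3ccccc3[P:3]1(C)C)<-[CH2:4]=[CH:5]2c1[n:2]cnc2ncn(c12)Cc1ccccc1>>[RhH+:8]<-1([C@H:5](c2[n:2]cnc3c2n(cn3)Cc2ccccc2)[CH3:4])(<-[P:3](C)(C)c2c([P:7]1(C)C)cccc2)<-[OH:6]C`. The step is an insertion of an alkene into one rhodium-hydrogen bond of a cationic dihydride. At the start Rh8 bears bis(dimethylphosphino)benzene and methanol. Rh8 also carries a further, unnamed hydride and holds the alkene C4 and C5 side-on. C5 is bonded to the purine at the carbon beside N2, and a benzyl group sits on a nitrogen of the purine's other ring. At the start the alkene is already lined up with the bond from Rh8 to H8. Both geometries and energies stem from the neural network potential OrbMol v2.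

A forecaster was given the drawing, the kind of step and a note on the starting form, and no number. The forecaster reasoned that H8 was loosely held on a cationic metal and already aligned with C4, so little reorganisation was needed. The electron-poor purine on C5 was taken to polarise the alkene, keeping C5 on the metal while the terminal C4 took the hydride and leaving the metal on a stabilised carbon. Hydride migration to a bound alkene on a cationic centre seemed easy, which pointed to a small barrier with only mild strain from the purine and its benzyl arm. The new carbon-hydrogen and metal-carbon bonds were weighed against the lost alkene donation and an open site, which an agostic contact or a nearby N2 could only partly repay, and the balance looked moderately downhill. The saddle was pictured as early to intermediate, with Rh8-H8 stretched only a little and H8 bridging toward C4.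

OrbMol v2 imitates ωB97M-V/def2-TZVPD, and a small network trained at this level on like steps corrected the electronic energies. The whole is a cation with one charge, computed without a counterion, and zero-point energy is left out of the electronic energies, while a hydrogen moves in this step. Barriers start from the first minimum, as gas-phase electronic energy. The step passes through a saddle point 3.7 kcal/mol above the start. One initial conformer underlies the barrier. For the barrier the guess came to 6.0 kcal/mol, 2.3 kcal/mol too high. The step ends 2.1 kcal/mol below its start, and for end minus start the guess came to -12.0 kcal/mol, 9.9 kcal/mol too low.

Now the geometry. C4-H8 forms, and Rh8-H8 and Rh8-C4 pass into an agostic contact. Rh8-H8 is 1.58 Å in the reactant form, 1.63 Å at the saddle and 1.89 Å in the product form, and the forecast of 1.68 Å for Rh8-H8 in the transition structure lay 0.05 Å too long. Rh8-C4 runs from 2.24 Å in the reactant form to 2.23 Å in the transition structure and to 2.35 Å in the product form. C4-H8 is 1.17 Å in the product form, and the saddle-point length of C4-H8 is left out, as the method fixes it less well. Though it is not drawn, at the end H8 and C4 are still held by Rh8, an agostic contact. The angle Rh8-H8-C4 moves from 70° through about 90° in the transition structure to 97°. C5-C4 is 1.42 Å at the saddle point, against 1.38 Å in the reactant form and 1.50 Å in the product form, and Rh8-C5 passes from 2.18 Å at the transition state to 2.09 Å in the product form. Rh8-P3 is 2.35 Å in the reactant form, 2.31 Å in the transition state and 2.21 Å in the product form, and Rh8-P7 is 2.25 Å in the reactant form, 2.28 Å at the saddle and 2.33 Å in the product form. H6···N2 passes from 1.7 Å through 1.6 Å at the transition state to 1.6 Å. Forms with the ligands rearranged were not computed.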